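The 1,3-dioxolan-2-yl member: `C[C:5]1=[CH:6][S:7][C@H:1]1C1OCCO1>>C/[C:5]([CH:6]=[S:7])=[CH:1]\C1OCCO1`

The isopropoxy member: `CC(C)O[C@@H:1]1[C:5](C)=[CH:6][S:7]1>>CC(C)O/[CH:1]=[C:5](\C)[CH:6]=[S:7]`

The two reactions shown share their class: either one, taken from left to right as drawn, is a four-electron ring opening of a 2H-thiete.

Same in both, worth writing down once: the left-hand side is a four-membered ring of C1, C5, C6 and S7, and each label means the same atom in the two reactions. S7 is bonded to C1 and C6, C6 and C5 share a double bond, C5 carries a methyl group and closes the ring through its bond to C1, and C1 carries one hydrogen and the group that varies. The right-hand side is an open chain running S7, C6, C5, C1. S7-C1 breaks, and that opens the ring. C5-C1 rises to a double bond, S7-C6 rises to a double bond, and C6-C5 drops to a single bond.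

The one change from member to member is the group on C1. In the 1,3-dioxolan-2-yl member it is a five-membered ring with two oxygens, bonded to C1 through the ring carbon between those oxygens. In the isopropoxy member it is an isopropyl group on an oxygen, and that oxygen is bonded to C1. On both sides the group stands directly on C1, an atom whose bonds change: on the left-hand side on the ring carbon bonded to S7, on the right-hand side on the chain end, at the double bond to C5.

A difference of 1.0 kcal/mol or less is too close to call; above that, the lower reaction energy is the more negative or less positive one; either member's reaction energy is a difference between the reactant and the product, each at its lowest located minimum: right-hand side less left-hand side; the structures of reactants and products were optimised once, at B3LYP-D3(BJ)/def2-SVP, and both levels use them; the reaction energies compared are electronic ones, for the gas phase.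

The 1,3-dioxolan-2-yl member has a reaction energy of -4.8 kcal/mol at B3LYP/def2-SVP, the isopropoxy member one of -16.8 kcal/mol; the isopropoxy member's reaction energy is the lower of the two, by 12.0 kcal/mol.

At B3LYP-D3(BJ)/def2-SVP the reaction energy of the 1,3-dioxolan-2-yl member is -4.7 kcal/mol and that of the isopropoxy member -15.8 kcal/mol; the difference comes to 11.1 kcal/mol, and the lower value belongs to the isopropoxy member.

On paper, the isopropoxy member's reaction forwards and the 1,3-dioxolan-2-yl member's backwards add up to an exchange, whose energy is the isopropoxy member's reaction energy less the 1,3-dioxolan-2-yl member's.

On going from B3LYP/def2-SVP to B3LYP-D3(BJ)/def2-SVP the reaction energy of the 1,3-dioxolan-2-yl member shifts by +0.1 kcal/mol, the one of the isopropoxy member by +1.0 kcal/mol; the difference between the two changes by 0.9 kcal/mol, from -12.0 kcal/mol to -11.1 kcal/mol.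

The count for this class covers 54 pairs built from 45 reactions: a reaction energy shifts by 1.0 kcal/mol in the median, a difference by 0.5 kcal/mol (sizes only); eight in ten differences change by 0.7 kcal/mol at most; 37 pairs can be ranked at B3LYP/def2-SVP, and at B3LYP-D3(BJ)/def2-SVP the ranking is unchanged in 36, reversed in none and lost, as too close, in 1; that count includes this pair.

For one more pair from the class, take the difference as it stands at B3LYP/def2-SVP and use that value at B3LYP-D3(BJ)/def2-SVP: eight pairs out of ten stay within 0.7 kcal/mol; the lower member stays the lower in 36 of 37 pairs that can be ranked; for a single reaction energy the median shift is 1.0 kcal/mol, two times the difference's 0.5 kcal/mol or more; whether either level is right in itself, these counts do not say.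

Held against that rule, this pair's difference changes by 0.9 kcal/mol, outside the rule's 0.7 kcal/mol; and the isopropoxy member keeps the lower reaction energy from B3LYP/def2-SVP to B3LYP-D3(BJ)/def2-SVP.

How often such an estimate holds was counted on some computed cases of the class; for further cases it may hold less often.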